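Which bonds have to be made and broken in `CC(C)(C)[C:8]1=[CH:4][CH:7]=[CH:5]C1.N#C[C:1]#[CH:3]>>CC(C)(C)[C@@:8]12C[C@@H:5]([CH:7]=[CH:4]1)[C:1](C#N)=[CH:3]2`? No bond has to break outright; C8-C3 and C5-C1 have to be made.

The step drawn here, read from left to right, is a Diels-Alder reaction with an alkyne as the dienophile.

What are the two molecules? The first, `CC(C)(C)[C:8]1=[CH:4][CH:7]=[CH:5]C1`, is a five-membered ring with C8-C4 and C7-C5 as its two double bonds and a methylene carbon bonded to both C8 and C5. C8 carries a tert-butyl group, and C5 carries one hydrogen. The alkyne `[CH:3]#[C:1]C#N` has C3-C1 as its triple bond; C1 carries the cyano group, and C3 carries one hydrogen.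

What happens to the bonds already there? C8-C4 drops to a single bond. C7-C5 drops to a single bond. C4-C7 rises to a double bond. C3-C1 is a double bond in the product. At the saddle point the reacting atoms form a ring of six atoms.

What is new in the product `CC(C)(C)[C@:8]12[CH:4]=[CH:7][C@H:5](C1)[C:1](C#N)=[CH:3]2`? Its skeleton is bicyclic: the methylene carbon now bridges C8, a quaternary bridgehead bearing the tert-butyl group, and C5, a bridgehead bearing one hydrogen.

On geometries from B3LYP-D3(BJ)/def2-SVP throughout: electronic energies in the gas phase, with barriers from the separated molecules. This step's barrier reads 15.8 kcal/mol at M06-2X/def2-TZVP and 15.6 kcal/mol at ωB97M-V/def2-TZVP, a move by -0.2 kcal/mol. In its class the 377 steps computed alike have a median move of +0.2 kcal/mol; the middle eight tenths reach from -0.3 kcal/mol to +0.7 kcal/mol: this step lies inside that span. At +0.2 kcal/mol the class's median move adds little, so the allowance matters most; the ωB97M-V/def2-TZVP barrier of a next step computed alike is estimated from its M06-2X/def2-TZVP barrier by adding the class's median, and 0.5 kcal/mol is the allowance: eight of ten or more of the steps counted came within the allowance. If nothing is added, this step's barrier at M06-2X/def2-TZVP is 0.2 kcal/mol off the one at ωB97M-V/def2-TZVP; counting the median in, the sum is 16.0 kcal/mol, the distance 0.4 kcal/mol: within the allowance; here the barrier at M06-2X/def2-TZVP taken as it is lies nearer than the sum. The 377 steps counted do not include this step.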